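On the five-membered ring of `C[c:7]1[cH:3][cH:9][c:4](C)o1`, C7 and C4 each carry a methyl group and the ring oxygen links the two of them, while C3 and C9 each carry a hydrogen. In `COC(=O)OC[CH:1]=[O:2]`, C1 is the aldehyde carbon: it holds one hydrogen, is double-bonded to O2 and is joined to a methylene group, whose oxygen leads on to the methyl carbonate. Drawn in full, the step is `C[c:7]1o[c:4](C)[cH:9][cH:3]1.COC(=O)OC[CH:1]=[O:2]>>COC(=O)OC[C@H:1]1[C@:7]2(C)O[C@@:4](C)([CH:9]=[CH:3]2)[O:2]1`.

The step drawn here, read from left to right, is a hetero-Diels-Alder reaction of a diene with a heterodienophile.

C7-C1 forms and C4-O2 forms, so two new bonds join the partners. C1-O2 drops to a single bond, as do C7-C3 and C9-C4, and C3-C9 gains double-bond character. The old ring oxygen stays on C7 and C4 and ends up as a bridge in the product. In the endo transition state the reacting atoms form a ring of six atoms.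

The forecaster reasoned that bending C7 and C4 toward the aldehyde would cost the ring its stabilisation. The forecaster thought the methyl groups on those two carbons would get in the way as the new bonds close. The forecaster judged the aldehyde a poor partner with no acid to activate it. It expected the methylene group on C1 to help only somewhat. So the forecaster expected a hard climb.

For the overall balance, the forecaster reasoned that the two new single bonds should release energy. It argued that the lost ring stabilisation and the strength of the carbon-oxygen double bond would eat into that gain. It thought the two quaternary carbons of the bicyclic product would add a further cost. It concluded that the product should lie somewhat below the separated molecules.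

Now for the energies: unless the sentence names something else, read every energy as electronic energy at ωB97M-V/def2-TZVP on geometries from B3LYP-D3(BJ)/def2-SVP in the gas phase and every barrier as measured from the separated molecules. For the climb to the saddle point, the calculation arrives at a barrier that comes to 17.5 kcal/mol in electronic energy above the separated molecules at ωB97M-V/def2-TZVP//B3LYP-D3(BJ)/def2-SVP in the gas phase. The blind forecast of 31.0 kcal/mol for the barrier in electronic energy above the separated molecules at ωB97M-V/def2-TZVP//B3LYP-D3(BJ)/def2-SVP in the gas phase proved 13.5 kcal/mol too high.

Other levels can be applied to the same geometries. One set of structures, the saddle point and the minima on both sides as optimised at B3LYP-D3(BJ)/def2-SVP, gives a barrier in electronic energy above the separated molecules in the gas phase of 15.9 kcal/mol at B3LYP-D3(BJ)/def2-SVP, 23.9 kcal/mol at B3LYP/6-31G(d), 20.0 kcal/mol at B3LYP-D3(BJ)/def2-TZVP, 19.2 kcal/mol at M06-2X/def2-TZVP and 17.5 kcal/mol at ωB97M-V/def2-TZVP. Each of these can be held against the level of the geometries themselves. Going from B3LYP-D3(BJ)/def2-SVP to B3LYP/6-31G(d)//B3LYP-D3(BJ)/def2-SVP, in electronic energy in the gas phase, raises the barrier, counted from the separated molecules, by 8.0 kcal/mol. In the same way, going from B3LYP-D3(BJ)/def2-SVP to B3LYP-D3(BJ)/def2-TZVP//B3LYP-D3(BJ)/def2-SVP, in electronic energy in the gas phase, raises the barrier, counted from the separated molecules, by 4.1 kcal/mol. Likewise, going from B3LYP-D3(BJ)/def2-SVP to M06-2X/def2-TZVP//B3LYP-D3(BJ)/def2-SVP, in electronic energy in the gas phase, raises the barrier, counted from the separated molecules, by 3.3 kcal/mol.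

That leaves where the step leads. The path ends on a reaction energy that comes to 2.2 kcal/mol in electronic energy between the minima at the two ends of the path at ωB97M-V/def2-TZVP//B3LYP-D3(BJ)/def2-SVP in the gas phase. The path also carries a reaction energy that comes to 8.8 kcal/mol in electronic energy between the minima at the two ends of the path at B3LYP-D3(BJ)/def2-SVP in the gas phase. The two sides show a reaction energy that comes to -3.7 kcal/mol in electronic energy between the separate, relaxed molecules of the two sides at ωB97M-V/def2-TZVP//B3LYP-D3(BJ)/def2-SVP in the gas phase. The blind forecast of -6.0 kcal/mol for the reaction energy in electronic energy between the separate, relaxed molecules of the two sides at ωB97M-V/def2-TZVP//B3LYP-D3(BJ)/def2-SVP in the gas phase proved 2.3 kcal/mol too low.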